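A: For `COC(=O)C[N+:4](=[CH2:6])[O-:5].C[C:3](C)=[CH2:9]>>COC(=O)C[N:4]1[CH2:6][CH2:9][C:3](C)(C)[O:5]1`, how much does the barrier depend on the level of theory?

B: Start with the bonds. Two bonds form, C6-C9 and O5-C3. C6-N4 drops to a single bond, and C9-C3 drops to a single bond.

Now see where those atoms sit. C6 is the methylene carbon on N4, N4 carries the side chain with the ester group, and O5 is the negatively charged oxygen on N4. In the other molecule, C9 is the methylene end of the alkene and C3 carries two methyl groups. C6 joins C9 and O5 joins C3, so the oxygen ends up on the carbon with the two methyl groups. In the product, N4, C6, C9, C3 and O5 make a ring of five atoms.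

The step drawn here, read from left to right, is a 1,3-dipolar cycloaddition of a nitrone to an alkene.

At the saddle point, the reacting atoms form a ring of five atoms. That saddle point and the minima on both sides were optimised at B3LYP-D3(BJ)/def2-SVP in the gas phase, and every other level here is a single point on those geometries. So we have two things to ask. How high is the barrier at each level? And how far does each level stand from the geometry's own?

Energies are given in electronic energy at B3LYP-D3(BJ)/def2-SVP in the gas phase and a barrier is counted from the separated molecules, unless something else is named.

For the geometry's own level, the calculation finds a barrier of 5.6 kcal/mol at B3LYP-D3(BJ)/def2-SVP in the gas phase, in electronic energy, above the separated molecules. Next comes a barrier of 5.3 kcal/mol at B3LYP-D3(BJ)/6-31G(d)//B3LYP-D3(BJ)/def2-SVP in the gas phase, in electronic energy, above the separated molecules. Then we reach two levels that share one functional and differ in basis set. The first of the pair gives a barrier of 8.0 kcal/mol at M06-2X/6-31G(d)//B3LYP-D3(BJ)/def2-SVP in the gas phase, in electronic energy, above the separated molecules. The second gives a barrier of 10.9 kcal/mol at M06-2X/6-311+G(d,p)//B3LYP-D3(BJ)/def2-SVP in the gas phase, in electronic energy, above the separated molecules. The series closes with a barrier of 11.8 kcal/mol at ωB97X-D/6-311+G(d,p)//B3LYP-D3(BJ)/def2-SVP in the gas phase, in electronic energy, above the separated molecules.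

Now the other end of the path: how much energy separates the two starting molecules from the product? The geometry's own level puts the step at a reaction energy of -36.2 kcal/mol at B3LYP-D3(BJ)/def2-SVP in the gas phase, in electronic energy, between the separate, relaxed molecules of the two sides. In the same order of levels, next stands a reaction energy of -37.9 kcal/mol at B3LYP-D3(BJ)/6-31G(d)//B3LYP-D3(BJ)/def2-SVP in the gas phase, in electronic energy, between the separate, relaxed molecules of the two sides. The pair contributes a reaction energy of -46.7 kcal/mol at M06-2X/6-31G(d)//B3LYP-D3(BJ)/def2-SVP in the gas phase, in electronic energy, between the separate, relaxed molecules of the two sides. Its second member gives a reaction energy of -41.2 kcal/mol at M06-2X/6-311+G(d,p)//B3LYP-D3(BJ)/def2-SVP in the gas phase, in electronic energy, between the separate, relaxed molecules of the two sides. The series ends on a reaction energy of -38.3 kcal/mol at ωB97X-D/6-311+G(d,p)//B3LYP-D3(BJ)/def2-SVP in the gas phase, in electronic energy, between the separate, relaxed molecules of the two sides.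

That leaves your question itself, level by level and in the same order. To begin, set against B3LYP-D3(BJ)/def2-SVP, B3LYP-D3(BJ)/6-31G(d)//B3LYP-D3(BJ)/def2-SVP moves the barrier, counted from the separated molecules, by 0.3 kcal/mol: the two values count as about the same; both barriers are in electronic energy in the gas phase. For the first of the pair, set against B3LYP-D3(BJ)/def2-SVP, M06-2X/6-31G(d)//B3LYP-D3(BJ)/def2-SVP raises the barrier, counted from the separated molecules, by 2.4 kcal/mol; both barriers are in electronic energy in the gas phase. For its second member, set against B3LYP-D3(BJ)/def2-SVP, M06-2X/6-311+G(d,p)//B3LYP-D3(BJ)/def2-SVP raises the barrier, counted from the separated molecules, by 5.3 kcal/mol; both barriers are in electronic energy in the gas phase. And for the closing level, set against B3LYP-D3(BJ)/def2-SVP, ωB97X-D/6-311+G(d,p)//B3LYP-D3(BJ)/def2-SVP raises the barrier, counted from the separated molecules, by 6.2 kcal/mol; both barriers are in electronic energy in the gas phase.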